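`CO[C:8]1=[C:4](OC)[C@@H:5](c2ccoc2)[C:7]1=O`

One bond has to break, C7-C5, and none has to form. The reaction as drawn is `CO[C:8]1=[C:4](OC)[C@@H:5](c2ccoc2)[C:7]1=O>>CO[C:8](/[C:4](OC)=[CH:5]/c1ccoc1)=[C:7]=O`.

The reactant `CO[C:8]1=[C:4](OC)[C@@H:5](c2ccoc2)[C:7]1=O` holds a four-membered ring. Its atoms are C8, C4, C5 and C7. C7 carries the carbonyl oxygen, and C5 stands between C7 and C4, bearing a hydrogen and the furan ring. C8 and C4 share the double bond of the ring, and each of them bears a methoxy group.

The product `CO[C:8](=[C:7]=O)/[C:4](=[CH:5]/c1ccoc1)OC` holds an open chain of these four carbons, running C7, C8, C4, C5. The oxygen stays on C7, the methoxy groups stay on C8 and C4, and the furan ring stays on C5. C7 and C5 are bonded in the reactant and unbonded in the product. As drawn, C8-C4 drops to a single bond, C4-C5 rises to a double bond, and C7-C8 rises to a double bond. C7 then stands doubly bonded to its oxygen and to C8.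

The step drawn here, read from left to right, is an electrocyclic ring opening of a cyclobutenone to a vinylketene.

Two conventions apply from here on. For the energies, read every energy as electronic energy at B3LYP-D3(BJ)/def2-SVP in the gas phase unless the sentence names something else, and every barrier as measured from the minimum at the reactant end of the path. For the bonds, the charges are IAO charges and the bond orders are of Wiberg's kind, in the IAO basis.

The atoms to watch along the path are C7 and C5, the two ends of the breaking bond. At 24% of the stretch of the path in which the bonds change the electronic energy at B3LYP-D3(BJ)/def2-SVP in the gas phase is 15.0 kcal/mol above the minimum at the reactant end of the path, with C7-C5 at 1.78 Å (bond order 0.73).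

At what place in the stretch does C7-C5 reach the middle of its change? C7-C5 is half changed at 43% of the stretch of the path in which the bonds change.

Where does the transition state lie? The transition state comes at 50% of that stretch.

How high does the path stand at that place? The calculation gives a barrier of 21.9 kcal/mol above the minimum at the reactant end of the path, in electronic energy at B3LYP-D3(BJ)/def2-SVP in the gas phase. Beside it stands a barrier of 27.6 kcal/mol above the minimum at the reactant end of the path, in electronic energy at ωB97M-V/def2-TZVP//B3LYP-D3(BJ)/def2-SVP in the gas phase.

How far has the breaking bond gone in its bond order at the transition state? At the transition state the breaking bond stands at 65% of its change in bond order; under 40% counts as early and over 60% as late, so it is late; the per cent of the stretch measures something else, the place on the way. The path runs in one stage.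

Beyond the transition state, C7 and C5 are again the atoms to look at. At 74% of the stretch of the path in which the bonds change the electronic energy at B3LYP-D3(BJ)/def2-SVP in the gas phase is 18.9 kcal/mol above the minimum at the reactant end of the path, with C7-C5 at 2.56 Å (bond order 0.12). The path goes on beyond the point at 74% of that stretch: the energy there is still 6.3 kcal/mol above the minimum at the product end of the path. The step comes out with a reaction energy of 12.6 kcal/mol between the minima at the two ends of the path, in electronic energy at B3LYP-D3(BJ)/def2-SVP in the gas phase.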